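`C[c:6]1[cH:9][cH:7]oc(=O)[cH:4]1.FC(F)(F)[C:8]#[CH:5]`

Groups on the reacting atoms, straight off the drawing: a methyl group on C6, the ring oxygen on C7, the lactone carbonyl carbon next to C4, a trifluoromethyl group on C8 and a bare hydrogen on C5. The ring has six atoms, and C6 sits between C4 and C9. The full step as drawn: `C[c:6]1[cH:9][cH:7]oc(=O)[cH:4]1.FC(F)(F)[C:8]#[CH:5]>>C[C:6]1=[CH:9][C@H:7]2OC(=O)[C@@H:4]1[C:8](C(F)(F)F)=[CH:5]2`. Two bonds form, C4-C8 and C7-C5, and the product draws double bonds at C6-C9 and C8-C5.

The step drawn here, read from left to right, is a Diels-Alder reaction of a 2-pyrone with an alkyne.

How high should this climb be, judging by the structures alone? The forecaster reasoned that the trifluoromethyl group would pull density out of the triple bond and that the methyl group would push density into the diene. It expected both effects to lower the barrier. The pyrone would still have to give up its delocalization, and the alkyne should approach with only limited polarization. So the barrier should stay above those of highly activated open-chain dienes. The forecaster reasoned that trading two pi bonds for two sigma bonds would pay strongly. It reasoned that the lost delocalization and the new bridged framework would eat into that gain, and that the product would keep two isolated double bonds. So the step should be downhill with part of that gain gone.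

Convention for everything below: the level is ωB97M-V/def2-TZVP//B3LYP-D3(BJ)/def2-SVP in the gas phase and the energies are given in electronic energy, unless something else is named; a barrier is counted from the separated molecules. The calculation has a barrier of 20.7 kcal/mol in electronic energy above the separated molecules at ωB97M-V/def2-TZVP//B3LYP-D3(BJ)/def2-SVP in the gas phase. The blind forecast of 25.0 kcal/mol for the barrier in electronic energy above the separated molecules at ωB97M-V/def2-TZVP//B3LYP-D3(BJ)/def2-SVP in the gas phase lies 4.3 kcal/mol over the calculated value.

Now up the ladder of energy kinds. With zero-point energy included, the next rung is a barrier of 21.4 kcal/mol in electronic energy with zero-point energy above the separated molecules at ωB97M-V/def2-TZVP//B3LYP-D3(BJ)/def2-SVP in the gas phase. Enthalpy comes as a barrier of 21.0 kcal/mol in enthalpy above the separated molecules at ωB97M-V/def2-TZVP//B3LYP-D3(BJ)/def2-SVP in the gas phase. The harmonic treatment brings a barrier of 33.7 kcal/mol in free energy (harmonic, 1 atm) above the separated molecules at ωB97M-V/def2-TZVP//B3LYP-D3(BJ)/def2-SVP in the gas phase. The Grimme treatment of the low modes brings a barrier of 34.6 kcal/mol in free energy (low modes after Grimme, 1 atm) above the separated molecules at ωB97M-V/def2-TZVP//B3LYP-D3(BJ)/def2-SVP in the gas phase. A free energy for dissolved species refers to a standard state of unit molarity, a fixed concentration for each species in place of a fixed pressure. On that footing the harmonic rung is a barrier of 31.9 kcal/mol in free energy (harmonic, 1 M) above the separated molecules at ωB97M-V/def2-TZVP//B3LYP-D3(BJ)/def2-SVP in the gas phase. The Grimme rung is a barrier of 32.7 kcal/mol in free energy (low modes after Grimme, 1 M) above the separated molecules at ωB97M-V/def2-TZVP//B3LYP-D3(BJ)/def2-SVP in the gas phase.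

Then the starting point of the count. The partners also form a complex, and from there the saddle point stands at a barrier of 26.7 kcal/mol in electronic energy above the complex of the two partners at ωB97M-V/def2-TZVP//B3LYP-D3(BJ)/def2-SVP in the gas phase. The same zero with the Grimme treatment carries a barrier of 28.8 kcal/mol in free energy (low modes after Grimme, 1 atm) above the complex of the two partners at ωB97M-V/def2-TZVP//B3LYP-D3(BJ)/def2-SVP in the gas phase. Counted from the complex of the two partners the barrier in electronic energy at B3LYP-D3(BJ)/def2-SVP in the gas phase is 8.1 kcal/mol higher than counted from the separated molecules. Keep basis-set superposition in mind: with a double-zeta basis, partners that sit close use each other's basis functions, so the complex and the saddle point both come out a few kcal/mol too low relative to the separated molecules.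

Now where the step leads. The step has a reaction energy in electronic energy between the separate, relaxed molecules of the two sides at ωB97M-V/def2-TZVP//B3LYP-D3(BJ)/def2-SVP in the gas phase that comes to -45.9 kcal/mol. As for the overall energy, the blind forecast of -21.0 kcal/mol for the reaction energy in electronic energy between the separate, relaxed molecules of the two sides at ωB97M-V/def2-TZVP//B3LYP-D3(BJ)/def2-SVP in the gas phase lies 24.9 kcal/mol over the calculated value. The path has a reaction energy in electronic energy between the minima at the two ends of the path at ωB97M-V/def2-TZVP//B3LYP-D3(BJ)/def2-SVP in the gas phase that comes to -39.9 kcal/mol. It also has a reaction energy in electronic energy between the minima at the two ends of the path at B3LYP-D3(BJ)/def2-SVP in the gas phase that comes to -36.7 kcal/mol.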